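`[CH2:1]=[N+:9]=[N-:4].CC(C)[C:3](C)=[CH2:6]`

Two bonds have to be made here, C1-C3 and N4-C6. Nothing is broken outright. The partners are diazomethane, `[CH2:1]=[N+:9]=[N-:4]`, and a disubstituted alkene, `CC(C)[C:3](C)=[CH2:6]`. C1 is the methylene carbon of the diazo compound, N9 is the middle nitrogen with the formal positive charge, and N4 is the end nitrogen with the formal negative charge. In the alkene, C3 carries a methyl group and an isopropyl group, while C6 is the plain methylene end.

The product is `CC(C)[C@:3]1(C)[CH2:1][N:9]=[N:4][CH2:6]1`. Its ring has five members: C3, C1, N9, N4 and C6. As drawn, C1-N9 drops to a single bond and C3-C6 drops to a single bond. The two nitrogens are drawn with a double bond on both sides of the arrow. C3 ends up with four carbon neighbours, and C6 ends up bonded to nitrogen.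

The drawing tells me which atoms join. It leaves several things open. Where on the way from the partners to the ring does the energy top out? How long are the two new bonds at that place, and how much bonding do they already have? Does the path pass through any resting place? And how high is the climb?

Some bookkeeping comes ahead of the numbers. For the bonding, bond orders are Wiberg bond orders in the IAO basis and charges are IAO charges. For the energies, barriers are counted from the complex of the two partners; unless something else is named they are given in electronic energy, in the gas phase, at B3LYP-D3(BJ)/def2-SVP.

I follow the path from the reactant end and look for its top. The things to watch there are the two gaps across which the partners meet, one between carbon and carbon, the other between nitrogen and carbon. The reacting atoms form a ring of five atoms at this place, and at 39% of the stretch of the path in which the bonds change the electronic energy at B3LYP-D3(BJ)/def2-SVP in the gas phase is 20.1 kcal/mol above the complex of the two partners, with C1-C3 at 2.24 Å (bond order 0.35), N4-C6 at 2.28 Å (0.32). This is the saddle point, and judged by how far the bond changes have come, the transition state is early. On the two new bonds the finding is that at the transition state, C1-C3 and N4-C6 are about equally far along.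

What does the climb cost? At the level of the geometry, the computed top corresponds to a 20.1 kcal/mol barrier in electronic energy above the complex of the two partners at B3LYP-D3(BJ)/def2-SVP in the gas phase. A second energy evaluation on the same geometries gives a 22.6 kcal/mol barrier in electronic energy above the complex of the two partners at ωB97M-V/def2-TZVP//B3LYP-D3(BJ)/def2-SVP in the gas phase.

Is there a stop anywhere on the way? On this the calculation is plain: the path has a single stage.

Beyond the top, the same two gaps are again the thing to look at, this time on the product side of the path, where the ring is closing. The energy, still counted against the same starting complex, is also worth noting there. Moving on toward the product end, at 77% of the stretch of the path in which the bonds change the electronic energy at B3LYP-D3(BJ)/def2-SVP in the gas phase is 0.6 kcal/mol below the complex of the two partners, with C1-C3 at 1.78 Å (bond order 0.84), N4-C6 at 1.91 Å (0.76).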